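Take the bonds in `COC(C[C@:3]1([O:1]C(C)C)[N:7]=[N:8]1)OC>>COC(C[C:3][O:1]C(C)C)OC.[N:7]#[N:8]`: C3-N7 and C3-N8 have to break, and the drawing shows no new bond. The step drawn here, read from left to right, is a loss of dinitrogen from a diazirine to a carbene. Read the left side with me. C3 stands in a ring of three atoms with N7 and N8, and those two nitrogens are joined by a double bond. C3 also carries O1, the oxygen of an isopropoxy group, and a methylene that leads on to a carbon with two methoxy groups. On the right, C3 keeps only O1 and that methylene, and N7 and N8 leave as a molecule of their own with a triple bond.

So what do you want to know? How high is the barrier, and from which point do you count it? And does the number stay put when the method or the surroundings change? One convention comes before any energy: unless something else is named, barriers are counted from the reactant at its lowest located minimum and given in electronic energy, in the gas phase, at ωB97M-V/def2-TZVP//B3LYP-D3(BJ)/def2-SVP. How high, then? For this saddle point, the calculation finds a 29.1 kcal/mol barrier in electronic energy above the reactant at its lowest located minimum at ωB97M-V/def2-TZVP//B3LYP-D3(BJ)/def2-SVP in the gas phase.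

Now the starting point. One molecule stands on the left, so there are no two partners to hold apart. A second count gives a 29.1 kcal/mol barrier in electronic energy above the minimum at the reactant end of the path at ωB97M-V/def2-TZVP//B3LYP-D3(BJ)/def2-SVP in the gas phase.

What about the level of theory? Keeping the structures of the saddle point and of the minima on both sides as B3LYP-D3(BJ)/def2-SVP gave them, the barrier in electronic energy above the reactant at its lowest located minimum in the gas phase is 26.2 kcal/mol at B3LYP-D3(BJ)/def2-SVP, 32.0 kcal/mol at M06-2X/6-311+G(d,p), 33.1 kcal/mol at M06-2X/6-31G(d), 32.2 kcal/mol at PBE0-D3(BJ)/def2-SVP and 29.1 kcal/mol at ωB97M-V/def2-TZVP. Now measure each shift against the level that produced the geometries. From B3LYP-D3(BJ)/def2-SVP to M06-2X/6-311+G(d,p)//B3LYP-D3(BJ)/def2-SVP the barrier, counted from the reactant at its lowest located minimum, rises by 5.8 kcal/mol; both barriers are in electronic energy in the gas phase. Next, from B3LYP-D3(BJ)/def2-SVP to M06-2X/6-31G(d)//B3LYP-D3(BJ)/def2-SVP the barrier, counted from the reactant at its lowest located minimum, rises by 6.9 kcal/mol; both barriers are in electronic energy in the gas phase. Last in this set, from B3LYP-D3(BJ)/def2-SVP to PBE0-D3(BJ)/def2-SVP//B3LYP-D3(BJ)/def2-SVP the barrier, counted from the reactant at its lowest located minimum, rises by 6.0 kcal/mol; both barriers are in electronic energy in the gas phase.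

And when a continuum surrounds the molecule? At B3LYP-D3(BJ)/def2-SVP, in electronic energy, a conductor-like polarizable continuum model of acetonitrile in place of the gas phase moves the barrier, counted from the reactant at its lowest located minimum, by 0.4 kcal/mol: the two values count as about the same. The second model for that solvent? At B3LYP-D3(BJ)/def2-SVP, in electronic energy, the SMD (solvation model based on density) continuum model of acetonitrile in place of the gas phase moves the barrier, counted from the reactant at its lowest located minimum, by 0.2 kcal/mol: the two values count as about the same. Then the other solvent: at B3LYP-D3(BJ)/def2-SVP, in electronic energy, a conductor-like polarizable continuum model of toluene in place of the gas phase moves the barrier, counted from the reactant at its lowest located minimum, by 0.2 kcal/mol: the two values count as about the same. And with its second model, at B3LYP-D3(BJ)/def2-SVP, in electronic energy, the SMD (solvation model based on density) continuum model of toluene in place of the gas phase moves the barrier, counted from the reactant at its lowest located minimum, by 0.2 kcal/mol: the two values count as about the same.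

Where does the step lead? It ends at the carbene `COC(C[C]OC(C)C)OC` and at `N#N`. The step shows a reaction energy that comes to 1.4 kcal/mol in electronic energy between the minima at the two ends of the path at B3LYP-D3(BJ)/def2-SVP in the gas phase. The step also shows a reaction energy that comes to -3.4 kcal/mol in electronic energy between the minima at the two ends of the path at ωB97M-V/def2-TZVP//B3LYP-D3(BJ)/def2-SVP in the gas phase.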